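`C[c:3]1[n:4][n:7][n:8](-c2ccc(-c3ccoc3)cc2)[n:9]1`

How does the tetrazole ring of this molecule come apart, and how high is the barrier? C3 carries the methyl group. N8 carries a phenyl ring, and the para position of that ring bears a furan ring. N9 stands between C3 and N8 in the five-membered ring, and N4 and N7 are the two adjacent nitrogens on the other side of it. The reaction as drawn is `C[c:3]1[n:4][n:7][n:8](-c2ccc(-c3ccoc3)cc2)[n:9]1>>C[C:3]#[N+:9][N-:8]c1ccc(-c2ccoc2)cc1.[N:4]#[N:7]`. As drawn, from left to right, this step is a loss of dinitrogen from a 2,5-disubstituted tetrazole to a nitrile imine. Two ring bonds break, C3-N4 and N8-N7. N4 and N7 leave as dinitrogen, joined by a triple bond. In the drawn fragment that remains, C3 and N9 share a triple bond, N9 carries the positive charge and N8 the negative one.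

From these structures the forecaster reasoned that opening the ring would cost a great deal before the triple bond of dinitrogen paid anything back. The two breaking bonds were not expected to go in step. The forecaster judged N8-N7 to be the weaker bond, because lone pairs on its nitrogens would repel each other. C3-N4 should enjoy partial double-bond character. It reasoned that the aryl group on N8 would stabilize the negative charge developing there, while the methyl group on C3 would give only weak help. N8-N7 should therefore stretch earlier than C3-N4. The forecaster expected a central transition state, because the ring would have to be disrupted before dinitrogen was recognizable. It concluded that the whole process would run in a single stage with no intermediate.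

Now to the path itself. Barriers are counted from the minimum at the reactant end of the path; unless something else is named they are given in electronic energy, in the gas phase, at B3LYP-D3(BJ)/def2-SVP, and bond orders are Wiberg bond orders in the IAO basis. The bonds to watch are C3-N4 and N8-N7: 4% into the stretch of the path in which the bonds change, the electronic energy at B3LYP-D3(BJ)/def2-SVP in the gas phase stands at 12.7 kcal/mol above the minimum at the reactant end of the path; C3-N4 is 1.37 Å long (bond order 1.27), N8-N7 is 1.47 Å long (1.12).

Do the two bonds change together or one after the other? The blind forecast that N8-N7 would change before C3-N4 along the path holds: along the path N8-N7 changes before C3-N4. In the calculation, N8-N7 is half changed at 31% of the stretch of the path in which the bonds change, and C3-N4 is half changed at 55% of that stretch.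

How many stages does the path have? The blind forecast that the path would run in one stage holds: the path has a single stage.

Where does the transition state lie? The transition state comes at 60% of the stretch of the path in which the bonds change. The blind forecast that the transition state would be central does not hold: judged by how far the bond changes have come, the transition state is late.

How high is that saddle point? For this step the calculation finds a barrier in electronic energy above the minimum at the reactant end of the path at B3LYP-D3(BJ)/def2-SVP in the gas phase that comes to 39.1 kcal/mol. Right beside it stands a barrier in electronic energy above the minimum at the reactant end of the path at ωB97M-V/def2-TZVP//B3LYP-D3(BJ)/def2-SVP in the gas phase that comes to 46.9 kcal/mol. The blind forecast of 38.0 kcal/mol for the barrier in electronic energy above the minimum at the reactant end of the path at B3LYP-D3(BJ)/def2-SVP in the gas phase was 1.1 kcal/mol too low, which counts as a hit.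

Back to C3-N4 and N8-N7: 74% into the stretch of the path in which the bonds change, the electronic energy at B3LYP-D3(BJ)/def2-SVP in the gas phase stands at 35.5 kcal/mol above the minimum at the reactant end of the path; C3-N4 is 2.04 Å long (bond order 0.25), N8-N7 is 2.30 Å long (0.18). At 74% of that stretch the path is not yet at its end: the energy there lies 17.0 kcal/mol above the minimum at the product end of the path. The calculation gives a reaction energy in electronic energy between the minima at the two ends of the path at B3LYP-D3(BJ)/def2-SVP in the gas phase that comes to 18.5 kcal/mol.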